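I read the drawing before anything else: `c1ccccc1COC(NC(c1nc2c([c:8]([O-:6])n1)oc(=O)[nH]2)(C)C)=O.[CH3:2][Br:7]>>[c:8]1([O:6][CH3:2])c2c(nc(C(C)(NC(=O)OCc3ccccc3)C)n1)[nH]c(o2)=O.[Br-:7]`. O6 carries the negative charge and sits on C8. C8 is a ring carbon, and its neighbours are a ring nitrogen and a fused carbon that bears the ring oxygen. On the other partner, C2 carries three hydrogens and Br7, and nothing else. The side chain with the two methyl groups and the benzyl carbamate stands on the carbon between the two ring nitrogens. I compare the two sides. O6-C2 forms. C2-Br7 breaks. In the product O6 bears the methyl group, and Br7 stands alone as bromide with the negative charge. What happens here is an SN2 attack on an alkyl halide by an aryloxide.

That settles the bonds. Now I want the height of the saddle point, and I see open questions. Is the barrier of this step one number or several? What happens to it when I change the kind of energy? What happens when I change the zero of the count?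

I fix my terms: barriers count from the isolated molecules, as gas-phase electronic energy, if nothing else is said. The origin of energies and coordinates is OrbMol v2, which is a neural network potential. The calculation gives this step a 5.9 kcal/mol barrier, in electronic energy, above the separated molecules. The path began from a single starting conformer.

I take the kind of energy next, and I go to free energy. The low-mode treatment after Grimme places each vibration's entropy between that of a harmonic oscillator and that of a free rotor, nearer the rotor the softer the vibration, while zero-point energy and enthalpy stay harmonic. Free energy (low modes treated after Grimme, 298 K, 1 atm) instead of electronic energy raises the barrier from the isolated molecules by 13.2 kcal/mol. I write that down as a 19.1 kcal/mol barrier, in free energy, above the separate molecules.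

Now the zero. The two partners also form a bound pair, and that gives me a second count. I return to the bare electronic energy for it. The same saddle point now carries a 17.6 kcal/mol barrier, in electronic energy, above the two partners' complex. Counting from the two partners' complex instead of the separate molecules puts 11.7 kcal/mol on the electronic barrier. One combination remains, free energy on this second zero. There the calculation yields an 18.7 kcal/mol barrier, in free energy, above the two partners' complex. The potential was built to copy ωB97M-V in def2-TZVPD.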